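`COC(=O)[C:4](/[CH:7]=[N:1]/C[Si](C)(C)C)=[N+:3]=[N-:2]`

A: The bond to make is N1-N2, in `COC(=O)[C:4](/[CH:7]=[N:1]/C[Si](C)(C)C)=[N+:3]=[N-:2]>>COC(=O)[c:4]1[cH:7][n:1](C[Si](C)(C)C)[n:2][n:3]1`. No drawn bond has to break outright.

B: What else has to change between the two drawings?

A: N1-C7 and C4-N3 drop to single bonds, and C7-C4 rises to a double bond. The drawn product has a five-membered ring of C4, C7, N1, N2 and N3, with the ester group on C4 and the trimethylsilylmethyl group on N1.

B: How would you class it?

A: The step drawn here, read from left to right, is a ring closure of an alpha-diazoimine to a 1,2,3-triazole.

B: Where do the geometries come from?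

A: The saddle point and the minima on both sides were optimised at B3LYP-D3(BJ)/def2-SVP. Every other level here is a single point on those geometries.

B: Then two questions stay open. How high is the saddle point over the reactant, and how far does that number differ from one level to another?

A: The level is B3LYP-D3(BJ)/def2-SVP in the gas phase and the energies are given in electronic energy, unless something else is named; a barrier is counted from the reactant at its lowest located minimum. The calculation gives a barrier in electronic energy above the reactant at its lowest located minimum at B3LYP-D3(BJ)/def2-SVP in the gas phase that comes to 6.8 kcal/mol.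

B: And the single points, one at a time?

A: The first of them yields a barrier in electronic energy above the reactant at its lowest located minimum at B3LYP-D3(BJ)/6-31G(d)//B3LYP-D3(BJ)/def2-SVP in the gas phase that comes to 6.3 kcal/mol. Next comes a barrier in electronic energy above the reactant at its lowest located minimum at PBE0-D3(BJ)/def2-TZVP//B3LYP-D3(BJ)/def2-SVP in the gas phase that comes to 7.8 kcal/mol. The remaining one gives a barrier in electronic energy above the reactant at its lowest located minimum at ωB97X-D/6-311+G(d,p)//B3LYP-D3(BJ)/def2-SVP in the gas phase that comes to 9.0 kcal/mol.

B: Now the two ends of the step, in the same order.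

A: For the step as drawn there is a reaction energy of -18.5 kcal/mol in electronic energy between the separate, relaxed molecules of the two sides at B3LYP-D3(BJ)/def2-SVP in the gas phase. Beside it stands a reaction energy of -19.4 kcal/mol in electronic energy between the separate, relaxed molecules of the two sides at B3LYP-D3(BJ)/6-31G(d)//B3LYP-D3(BJ)/def2-SVP in the gas phase. Next comes a reaction energy of -22.8 kcal/mol in electronic energy between the separate, relaxed molecules of the two sides at PBE0-D3(BJ)/def2-TZVP//B3LYP-D3(BJ)/def2-SVP in the gas phase. The series closes with a reaction energy of -22.4 kcal/mol in electronic energy between the separate, relaxed molecules of the two sides at ωB97X-D/6-311+G(d,p)//B3LYP-D3(BJ)/def2-SVP in the gas phase.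

B: Back to the barrier. What happens to it against the level of the geometries?

A: Going from B3LYP-D3(BJ)/def2-SVP to B3LYP-D3(BJ)/6-31G(d)//B3LYP-D3(BJ)/def2-SVP, in electronic energy in the gas phase, moves the barrier, counted from the reactant at its lowest located minimum, by 0.5 kcal/mol, which counts as about the same.

B: Which other shift does the calculation give?

A: Going from B3LYP-D3(BJ)/def2-SVP to ωB97X-D/6-311+G(d,p)//B3LYP-D3(BJ)/def2-SVP, in electronic energy in the gas phase, raises the barrier, counted from the reactant at its lowest located minimum, by 2.2 kcal/mol.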